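Two small molecules meet here: an imine whose carbon bears a methyl group and a hydrogen, and an amide made of a carbonyl group with a methyl and an amino group on it. The whole change reads `[H]/N=[CH:9]\C.C[C:3](N)=[O:6]>>[H]/N=[C:9](\C)[C@:3](C)(N)[OH:6]`. As drawn, C3-C9 forms, O6-H9 forms and C9-H9 breaks.

To name the two, partner A is `[H]/N=[CH:9]\C`, which bears H9 and C9, and partner B is `C[C:3](N)=[O:6]`, which bears C3 and O6. Where the path begins, the two partners lie side by side in one complex.

In the order reactant end of the path, transition state, product end, the bonds that change have these Wiberg orders (IAO basis, at B3LYP-D3(BJ)/def2-SVP): C3-C9 0.00, 0.16, 0.92; O6-H9 0.02, 0.65, 0.87; C9-H9 0.90, 0.16, 0.00; C3-O6 1.69, 1.13, 0.94.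

The reacting atoms C9, H9, O6 and C3 close a ring of four atoms at the transition state. C9-H9 is the bond from the imine carbon to its hydrogen, C3-C9 the link from that carbon to the carbonyl carbon, and among the bonds that form or break the one furthest along at the transition state is C9-H9, which breaks, at 83% of its change in bond order; the one least far along is C3-C9, which forms, at 17%.

Again reactant end, transition state, product end of the path: the named atoms' IAO charges, at B3LYP-D3(BJ)/def2-SVP, in e: C9 0.06, -0.20, 0.15; H9 0.15, 0.34, 0.34; O6 -0.51, -0.51, -0.54; C3 0.45, 0.46, 0.32.

C9 is the imine carbon, doubly bonded to nitrogen and flanked by a methyl group; of the three places it is at the transition state that C9 is most negative: by 0.26 e against the reactant end of the path, by 0.35 e against the product end.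

H9 is the hydrogen that starts on the imine carbon and ends on the carbonyl oxygen as part of a hydroxyl group; among the named atoms H9 has become more positive by 0.19 e on the way to the transition state, more than any other.

The amide holds the carbonyl pair C3 and O6, and for the whole molecule partner B as a whole bears a net charge of +0.17 e at the transition state: it has given up that much negative charge to the other partner.

The Wiberg orders of an atom's own changing bonds, summed at the reactant end of the path, then at the transition state, then at the product end: C9 (C3-C9 and C9-H9): 0.90, 0.32, 0.92, with its lowest value at the transition state; H9 (O6-H9 and C9-H9): 0.92, 0.81, 0.87, with a value at the transition state that is neither its lowest nor its highest by as much as 0.10.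

Where a labelled atom with two or more changing bonds is more negative at the transition state than at either end of the path, the sum of these bonds' orders is lowest at the transition state, by 0.10 or more against both ends, in 95 of every 100 such atoms in the steps computed for this set as this one was, neither lowest nor highest by that much in 5, and highest in 0; C9 belongs to the 95 with the lowest sum at the transition state.

For the passage of H9 across the four-membered ring and the joining of the two carbons, the calculation finds a barrier of 71.1 kcal/mol in electronic energy above the separated molecules at ωB97M-V/def2-TZVP//B3LYP-D3(BJ)/def2-SVP in the gas phase.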